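Question: which bonds have to be made and broken in `[H]/N=[CH:2]/[N:7](C)[C:4](=O)[OH:3]>>C[N:7]=[C:4]=O.[H]/N=[CH:2]/[OH:3]`, and where does the barrier of this step stand among the steps of its class? C2-O3 has to be made, N7-C2 and C4-O3 have to be broken, and N7-C4 rises to a double bond. Steps of two public data sets, computed anew, with the same pattern of forming, breaking and order-changing bonds between the same elements make up its class. The reactant is one open-chain molecule, a carbamic acid with two further groups on its nitrogen N7: a methyl group and the imine carbon C2. C4 carries a carbonyl oxygen and the hydroxyl oxygen O3, and O3 bears a hydrogen. C2 carries a hydrogen and a double bond to an unlabelled nitrogen, which bears a hydrogen of its own. No atom is drawn with a formal charge. The four reacting atoms are linked in a chain as drawn, O3 on C4, C4 on N7 and N7 on C2, with three bonds between the ends O3 and C2. C2-O3 is the new bond between those ends, and at the saddle point the reacting atoms form a ring of four atoms. Every hydrogen stays on the atom that bears it in the reactant, and the methyl group stays on N7. The carbonyl oxygen stays on C4 and the imine nitrogen on C2. One molecule gives two. `C[N:7]=[C:4]=O` is methyl isocyanate: N7-C4 is its new double bond, and C4 now bears two double bonds, one to N7 and one to oxygen. `[H]/N=[CH:2]/[OH:3]` holds the new C2-O3 bond: C2 now bears the hydroxyl oxygen O3 beside its hydrogen and its imine nitrogen. Geometries from B3LYP-D3(BJ)/def2-SVP; on them electronic energies in the gas phase, barriers from the minimum at the reactant end of the path. The barrier of this step: 82.9 kcal/mol at M06-2X/def2-TZVP; 80.5 kcal/mol at ωB97M-V/def2-TZVP; the move, -2.4 kcal/mol. Among the 143 steps of its class computed alike the median move is -3.2 kcal/mol; between -3.8 kcal/mol and -2.0 kcal/mol lie eight of ten: this step lies inside that span. For a next step of this class computed alike: add the class's median to the barrier at M06-2X/def2-TZVP and allow for 1.2 kcal/mol: in eight of ten or more of these steps the sum lay that near the barrier at ωB97M-V/def2-TZVP. For this step the sum is 79.7 kcal/mol and the barrier at ωB97M-V/def2-TZVP 80.5 kcal/mol: 0.8 kcal/mol apart, within the allowance; with nothing added the two barriers lie 2.4 kcal/mol apart; this step is one of the 143 steps counted.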